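Notes to self on the cyano shift. The forecaster pictured a cyano group that would swing across a propargyl unit and turn itself round as it goes. It reasoned that the group should straddle the three carbons at the transition state, with both of its ends partly bonded. The forecaster judged that turning a nitrile into an isocyanide should cost energy, and it thought that swapping the alkyne for an allene would give back hardly anything. It also argued that a nearly linear group bent over so short a span should overlap poorly with its two partner carbons. For these two reasons the forecaster expected a high barrier. The forecaster inferred that a product lying above the reactant should pull the transition state toward the product side, so it expected a late one. It pictured the breaking bond as considerably stretched there, and it expected the forming bond to be somewhat the longer of the two.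

Now what the drawings themselves say. The reactant is `OC[C@H:7]([C:9]#[N:1])[C:5]#[CH:8]` and the product is `OC[CH:7]=[C:5]=[CH:8][N+:1]#[C-:9]`. C7 carries the hydroxymethyl group, the cyano group and the ethynyl group. In the reactant the reacting atoms make the chain N1, C9, C7, C5, C8. C8-N1 forms. C7-C9 breaks. With both contacts in place at the saddle point, the reacting atoms close a ring of five atoms. C7-C5 rises to a double bond and C5-C8 drops to a double bond, so the product holds an allene with the isocyano group on C8. The hydroxymethyl group keeps its place on C7 in both drawings.

The energies at ωB97X-D3/def2-TZVP are electronic energies in the gas phase, each side as the set optimised it: the energies and the saddle point come from the data set of Grambow, Pattanaik and Green, which checked that the motion of the imaginary mode fits the bonds that change and reports no path followed down from the saddle point. Ours, at B3LYP-D3(BJ)/def2-SVP on the set's geometries, are the bond orders (Wiberg, IAO basis), the IAO charges and any energy named at that level.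

Geometry comes before energy in these notes. The bond to be given up shows C7-C9 at 1.47 Å in the reactant. The calculation gives C8-N1 at 2.23 Å and C7-C9 at 2.45 Å at the transition state. The forecaster's guess that the forming bond would be the longer of the two does not hold. For reference, the new bond shows C8-N1 at 1.38 Å in the product. In bond orders the saddle point has a C8-N1 bond order of 0.20 at the transition state and a C7-C9 bond order of 0.25. As shares of the change: C8-N1 has made 18% of its change in bond order, and C7-C9 has made 76% of its change in bond order. Averaged: the two forming and breaking bonds have made 47% of their change in bond order on average. The carbon skeleton shows a C7-C5 bond order of 1.45 and a C5-C8 bond order of 2.29, and the migrating group keeps a C9-N1 bond order of 2.72.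

Charges are worth a line for later. On the cyano carbon the calculation gives a charge of 0.13 e on C9 in the reactant and a charge of -0.21 e on C9 at the transition state. On the carbon that it is bonded to in the reactant, it gives a charge of -0.16 e on C7 in the reactant and a charge of 0.07 e on C7 at the transition state.

Now the energies. The calculation gives a barrier of 101.9 kcal/mol above the reactant. Between the two sides it gives a reaction energy that comes to 16.7 kcal/mol. For the way back there is a reverse barrier above the product that comes to 85.3 kcal/mol. As a cross-check, the calculation also gives a barrier of 97.4 kcal/mol above the reactant at B3LYP-D3(BJ)/def2-SVP//ωB97X-D3/def2-TZVP.

Item by item, then. On the forming bond: the blind forecast of 2.30 Å for C8-N1 at the transition state was 0.07 Å too long, which counts as a hit. On the breaking bond: the forecast of 2.20 Å for C7-C9 was 0.25 Å too short. On the position of the transition state: the blind forecast that the transition state would be late does not hold: the transition state is central. On the height: the blind forecast of 55.0 kcal/mol for the barrier was 46.9 kcal/mol too low.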